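Start with me at the reactant end of the path, with both molecules exactly as drawn, and read the reaction from left to right: `C/[N:7]=[N+:5](\C)[N-:8]C(=O)C(F)(F)F.C/[CH:6]=[CH:2]/CC#N>>C[N:7]1[N:5](C)[N:8](C(=O)C(F)(F)F)[C@H:2](CC#N)[C@H:6]1C`. As drawn, from left to right, this step is a 1,3-dipolar cycloaddition of an azimine to an alkene.

Go through the left side with me, atom by atom. In the azimine you have a chain of three nitrogens: N7, N5 and N8. N7 carries a methyl group and is joined to N5 by a double bond. N5 carries a second methyl group and a formal positive charge. N8 carries the formal negative charge, and it is bonded to a carbonyl carbon that bears a trifluoromethyl group. Now the alkene. C6 and C2 share the double bond; C6 carries a methyl group, and C2 carries a methylene group that leads on to the cyano group.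

Now the right side. The product as drawn holds a five-membered ring of three nitrogens and two carbons. Read round that ring and you meet N7, N5, N8, C2 and C6. Two bonds form: N7-C6 and N8-C2. N7-N5 drops to a single bond, and C6-C2 drops to a single bond. The formal charges on N5 and N8 are gone on the right side. N8 keeps its carbonyl group, C2 keeps the arm with the cyano group, and C6 keeps its methyl group.

That is what the drawing tells you. The energy along the way, the lengths of the forming bonds, the place of the transition state and the height of the barrier have to come from the calculation.

Two conventions now. Energies are given in electronic energy at B3LYP-D3(BJ)/def2-SVP in the gas phase, unless something else is named, and a barrier is counted from the complex of the two partners. Also, the bond orders are of Wiberg's kind, in the IAO basis.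

We walk the path from the reactant end. Keep your eye on N7 and C6, and on N8 and C2. How far apart are these two pairs on the way up? 25% into the stretch of the path in which the bonds change, the electronic energy at B3LYP-D3(BJ)/def2-SVP in the gas phase stands at 7.7 kcal/mol above the complex of the two partners; N7-C6 is 2.51 Å long (bond order 0.11), N8-C2 is 2.45 Å long (0.10).

Where does the transition state lie? The transition state comes at 58% of the stretch of the path in which the bonds change, and judged by how far the bond changes have come, the transition state is central. The path has a single stage. Its transition state is endo.

How high is that transition state? For this climb you get a barrier in electronic energy above the complex of the two partners at B3LYP-D3(BJ)/def2-SVP in the gas phase that comes to 14.4 kcal/mol. Beside it stands a barrier in electronic energy above the complex of the two partners at ωB97M-V/def2-TZVP//B3LYP-D3(BJ)/def2-SVP in the gas phase that comes to 20.4 kcal/mol.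

Go on along the path and return to N7-C6 and N8-C2. How do these two bonds stand beyond the transition state? 75% into the stretch of the path in which the bonds change, the electronic energy at B3LYP-D3(BJ)/def2-SVP in the gas phase stands at 8.5 kcal/mol above the complex of the two partners; N7-C6 is 1.77 Å long (bond order 0.74), N8-C2 is 1.98 Å long (0.59). At 75% of that stretch the path is not yet at its end: the energy there lies 35.2 kcal/mol above the minimum at the product end of the path. The calculation gives a -26.7 kcal/mol reaction energy in electronic energy between the minima at the two ends of the path at B3LYP-D3(BJ)/def2-SVP in the gas phase.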